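The forecaster looked at two structures and thought of an azide closing onto an alkyne. I write the step down before anything else: `N#CC[N:3]=[N+:9]=[N-:5].O=[N+]([O-])c1cccc([C:6]#[CH:8])c1>>N#CC[n:3]1[n:9][n:5][cH:8][c:6]1-c1cccc([N+](=O)[O-])c1`. As drawn, from left to right, this step is a 1,3-dipolar cycloaddition of an azide to an alkyne. I name the two molecules now: partner A is `N#CC[N:3]=[N+:9]=[N-:5]`, which bears N3, N5 and N9, and partner B is `[CH:8]#[C:6]c1cccc([N+](=O)[O-])c1`, which bears C6 and C8.

I read the drawing. N3 carries the cyanomethyl group. N9 sits in the middle of the azide chain, between N3 and N5. N5 is the terminal nitrogen. C6-C8 is the triple bond. C6 carries the aryl ring, with the nitro group meta to the alkyne, and C8 carries the hydrogen. Two bonds must form: N3-C6 and N5-C8. The product ring has five atoms. That much I can commit to from the drawing alone.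

Now the forecaster's reasoning. The forecaster reasoned that the cyanomethyl group would lower the frontier orbitals of the azide. It reasoned that the nitrophenyl group would pull electron density from the alkyne. The forecaster concluded that both partners would be electron-poor. That pairing should carry no strong polarization. From there the forecaster guessed one value for the barrier.

Next, the two forming bonds. The forecaster reasoned that N3-C6 should be the longer one at the transition state. It argued that the aryl-bearing carbon would sit right beside the substituted nitrogen. It expected N5-C8 to be the shorter one. The forecaster mistook the terminal nitrogen for the more nucleophilic end, which in an azide is the substituted nitrogen, and reasoned that the terminal alkyne carbon would be the more electrophilic one. It guessed a separate length for each bond.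

Then the position of the transition state. The forecaster judged that both forming bonds would still be long compared with the final ring bonds. It expected the alkyne to have only begun to bend. The forecaster concluded that the transition state would be early.

Now I leave the expectations and open the calculation. I start with the shape of the path. The path runs in one stage.

Geometry comes next, one bond at a time. The optimised saddle point has N3-C6 measuring 2.28 Å at the transition state. The forecast of 2.30 Å for N3-C6 came out 0.02 Å too long, which counts as a hit. I move to the other forming bond and find N5-C8 measuring 2.07 Å. The forecast of 2.15 Å for N5-C8 came out 0.08 Å too long, which counts as a hit. For scale I need the finished ring, so I go to the other end of the path. There I find N3-C6 measuring 1.37 Å at the product end of the path, and beside it N5-C8 measuring 1.36 Å.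

Lengths alone leave me short of a position on the path, so I want bond orders. Charges are IAO charges and bond orders are Wiberg bond orders in the IAO basis, at B3LYP-D3(BJ)/def2-SVP. The saddle point carries N3-C6 with a bond order of 0.22 at the transition state and N5-C8 with a bond order of 0.35. The old framework stands beside them, with N3-N9 with a bond order of 1.45, N9-N5 with a bond order of 2.09 and C6-C8 with a bond order of 2.49. I convert the forming bonds into progress. N3-C6 has covered 18% of the way to its product bond order. N5-C8 has covered 26% of the way to its product bond order. On average the two forming bonds stand at 22% of their change in bond order. I note a synchronicity of 0.83 at the transition state as well. The blind forecast that the transition state would be early holds: this is an early transition state.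

Now I need energies, so I fix the convention. The setting, unless another is named: electronic energy, ωB97M-V/def2-TZVP//B3LYP-D3(BJ)/def2-SVP, the gas phase, with a barrier measured from the separated molecules.

I begin with the isolated molecules and their frontier orbitals. Partner A has the HOMO of partner A at -7.8 eV at B3LYP-D3(BJ)/def2-SVP and the LUMO of partner A at -1.6 eV at B3LYP-D3(BJ)/def2-SVP. Partner B has the HOMO of partner B at -7.2 eV at B3LYP-D3(BJ)/def2-SVP and the LUMO of partner B at -2.7 eV at B3LYP-D3(BJ)/def2-SVP. I pair them across. The gap from the HOMO of partner B to the LUMO of partner A at B3LYP-D3(BJ)/def2-SVP, 5.6 eV, is larger than the gap from the HOMO of partner A to the LUMO of partner B at B3LYP-D3(BJ)/def2-SVP, 5.1 eV.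

Then I split the climb into what each partner pays and what the contact returns. The 21.1 kcal/mol of electronic energy to distort partner A, the 7.6 kcal/mol of electronic energy to distort partner B and the electronic interaction energy of -16.1 kcal/mol between them add up to the barrier of 12.6 kcal/mol in electronic energy above the separated molecules at B3LYP-D3(BJ)/def2-SVP in the gas phase.

I take the whole step before its barrier. From one side of the reaction to the other, the calculation gives a -72.5 kcal/mol reaction energy in electronic energy between the separate, relaxed molecules of the two sides at ωB97M-V/def2-TZVP//B3LYP-D3(BJ)/def2-SVP in the gas phase.

One number remains, the height of the climb. Here I arrive at an 18.9 kcal/mol barrier in electronic energy above the separated molecules at ωB97M-V/def2-TZVP//B3LYP-D3(BJ)/def2-SVP in the gas phase. The blind forecast of 19.0 kcal/mol for the barrier in electronic energy above the separated molecules at ωB97M-V/def2-TZVP//B3LYP-D3(BJ)/def2-SVP in the gas phase came out 0.1 kcal/mol too high, which counts as a hit.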